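Question: for the addition of `[N-]=[N+]=Nc1cccc(Cl)c1` to `C=CC(N)=O`, describe how the bonds change along the computed path, where the transition state lies, and how high the barrier is.

Answer. At the reactant end the two partners are still separate molecules. The labelled azide is `Clc1cccc([N:3]=[N+:9]=[N-:5])c1`. Its three nitrogen atoms form a chain: N3 carries the chlorophenyl ring, N9 is the central atom with the formal positive charge, and N5 is the terminal atom with the formal negative charge. The labelled alkene is `NC(=O)[CH:2]=[CH2:6]`. In it C2 bears the amide group and C6 is the methylene end of the double bond. The product is `NC(=O)[C@@H:2]1[N:5]=[N:9][N:3](c2cccc(Cl)c2)[CH2:6]1`, a ring of five atoms as drawn, made up of N3, N9, N5, C2 and C6.

Reading the two sides against each other gives the list of changes. N3-C6 forms, and N5-C2 forms. C6-C2 drops to a single bond, and N3-N9 drops to a single bond. The aryl group stays on N3 and the amide group stays on C2 throughout. The reacting atoms form a ring of five atoms at the transition state, and there the amide carbonyl group is s-cis to the reacting C6-C2 double bond.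

Three things are open. How far apart do the bonding partners stand at given places on the path? Where on the path does the transition state lie, and how far have the two new bonds come there? How high is the barrier?

Two conventions are needed for the walk along the path. For the bonding, charges are IAO charges and bond orders are Wiberg bond orders in the IAO basis. For the heights, energies are given in electronic energy at B3LYP-D3(BJ)/def2-SVP in the gas phase, unless something else is named, and a barrier is counted from the complex of the two partners.

The place to look at near the start of the stretch is the pair of gaps between the ends of the azide chain and the two alkene carbon atoms. In the calculation, 23% into the stretch of the path in which the bonds change, the electronic energy at B3LYP-D3(BJ)/def2-SVP in the gas phase stands at 14.7 kcal/mol above the complex of the two partners; N3-C6 is 2.31 Å long (bond order 0.15), N5-C2 is 2.47 Å long (0.12).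

Next comes the top of the profile. Where does it lie? According to the computed path, the transition state comes at 45% of the stretch of the path in which the bonds change. How is that position to be graded? Judged by how far the bond changes have come, the transition state is early. Which of the two new bonds has come further there? N3-C6 and N5-C2 are about equally far along at the transition state. Does the path show any separate phases? Along the path the bonds change in one stage.

The midpoints of the two new bonds can be located as well. For the bond at the methylene end, N3-C6 reaches half of its change at 55% of the stretch of the path in which the bonds change. For the bond at the carbon atom with the amide group, N5-C2 reaches half of its change at 58% of that stretch.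

Now the height of the top. The optimised saddle point corresponds to an 18.2 kcal/mol barrier in electronic energy above the complex of the two partners at B3LYP-D3(BJ)/def2-SVP in the gas phase. A single-point energy on the same geometries yields a 21.6 kcal/mol barrier in electronic energy above the complex of the two partners at ωB97M-V/def2-TZVP//B3LYP-D3(BJ)/def2-SVP in the gas phase.

What remains is the product end, where the ring of the triazoline is to be inspected at the same two contacts. There, 97% into the stretch of the path in which the bonds change, the electronic energy at B3LYP-D3(BJ)/def2-SVP in the gas phase stands at 13.0 kcal/mol below the complex of the two partners; N3-C6 is 1.55 Å long (bond order 0.92), N5-C2 is 1.60 Å long (0.91).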